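On seeing `[H]/N=[C:9]1/C[CH:5]1[O:1][C:6](=O)O` beside `[H]/N=[C:9](/C[CH:5]=[O:1])[C:6](=O)O`, the forecaster thought of a single rearrangement of the carboxyl carbon. In the drawn reactant C9 carries the imine nitrogen and belongs to a three-membered ring with C5 and a methylene carbon. C5 bears O1, and O1 is joined to C6, the carbon of the carbonic acid group. In the drawn product C6 is attached to C9, the small ring is gone, and C5 with O1 makes up an aldehyde. Read off the structures, C6-C9 forms, C9-C5 breaks, C6-O1 breaks, and C5-O1 rises to a double bond.

The forecaster reasoned that a lone pair on O1 would push toward C5 while the ring bond stretched. It reasoned that negative character would then develop on C9, that the imine nitrogen next to it would steady this character, and that C9 could thereby attack the carboxyl carbon. The forecaster pictured C6 bridging O1 and C9 on its way across. The barrier was expected to reflect two opposing things: the forecaster argued that the reorganisation of three bonds in a constrained geometry should cost energy, and it thought that the opening of the small ring would give some of that cost back. For the geometry, the forecaster expected the new carbon-carbon contact to be only partly made and the departing carbon-oxygen bond to be stretched yet still present. The forecaster judged bond making and bond breaking at C6 to be about equally advanced, and it concluded that the transition state should lie in the middle of the path.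

Now to the calculation, beginning with geometry. At the saddle point the reacting atoms C6, C9, C5 and O1 form a ring of four atoms, and the structure carries a single imaginary frequency of 967i cm-1. For the forming bond the optimised structure has C6-C9 measuring 1.97 Å at the transition state, on the way to C6-C9 measuring 1.52 Å at the product end of the path. The blind forecast of 2.15 Å for C6-C9 at the transition state came out 0.18 Å too long. The bond that C6 gives up starts with C6-O1 measuring 1.36 Å at the reactant end of the path, and the saddle point shows C6-O1 measuring 1.79 Å at the transition state. On this distance, the forecast of 1.85 Å for C6-O1 came out 0.06 Å too long, which counts as a hit. The ring bond completes the set, with C9-C5 measuring 1.47 Å at the reactant end of the path and C9-C5 measuring 1.75 Å at the transition state.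

The motion along the imaginary mode is shared among these three bonds: C6-C9 makes up 41% of the stretching of the three forming and breaking bonds in the imaginary mode, C6-O1 makes up 38% of the stretching of the three forming and breaking bonds in the imaginary mode, and C9-C5 makes up 21% of the stretching of the three forming and breaking bonds in the imaginary mode.

The height of the saddle point needs a convention, stated once: unless something else is named, an energy here is an electronic energy at ωB97M-V/def2-TZVP on geometries from B3LYP-D3(BJ)/def2-SVP in the gas phase, and a barrier is counted from the minimum at the reactant end of the path. The step as a whole has a reaction energy in electronic energy between the minima at the two ends of the path at ωB97M-V/def2-TZVP//B3LYP-D3(BJ)/def2-SVP in the gas phase that comes to -28.0 kcal/mol. The climb itself comes out as a 72.2 kcal/mol barrier in electronic energy above the minimum at the reactant end of the path at ωB97M-V/def2-TZVP//B3LYP-D3(BJ)/def2-SVP in the gas phase. As to that height, the blind forecast of 32.0 kcal/mol for the barrier in electronic energy above the minimum at the reactant end of the path at ωB97M-V/def2-TZVP//B3LYP-D3(BJ)/def2-SVP in the gas phase came out 40.2 kcal/mol too low.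

What remains is how far each bond has come at the saddle point, and here too a definition is due: by bond order is meant the Wiberg bond order in the IAO basis, by charge the IAO charge, at B3LYP-D3(BJ)/def2-SVP. Bond by bond, C6-C9 stands at 39% of its change in bond order at the transition state, C9-C5 stands at 51% of its change in bond order, and C6-O1 stands at 61% of its change in bond order. By this measure, bond breaking at C6 runs ahead of bond making, whereas the forecaster had judged the two about equally advanced. The carbon-oxygen bond of the coming aldehyde shows a bond order of 1.19 for C5-O1. In the calculation along the path the bonds change in one stage, and the three forming and breaking bonds have made 50% of their change in bond order on average at the transition state. Concerning the place of the saddle point on the path, the blind forecast that the transition state would be central holds: this is a central transition state.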